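Student: When someone quotes the barrier for this ring closure, which number do they mean?

Tutor: Start with the structures. The reactant `CN(C)/[C:9](=[CH:7]/[CH:2]=[CH2:3])[CH:6]=[CH2:8]` is an open chain of six carbons, C8, C6, C9, C7, C2 and C3, drawn with three double bonds. C9 carries a dimethylamino group, and the two ends, C8 and C3, are plain methylene ends. In the product `CN(C)[C:9]1=[CH:6][CH2:8][CH2:3][CH:2]=[CH:7]1` the new bond C3-C8 forms and a six-membered ring results. C3-C2, C7-C9 and C6-C8 each drop to a single bond, while C2-C7 and C9-C6 each rise to a double bond.

The forecaster reasoned that the amino group on C9 would push electron density into the chain and would ease the closure relative to a bare triene. It reasoned that trading a pi bond for a sigma bond should make the step downhill, and that the amino group should leave that release of energy about unchanged.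

Now an energy is needed, and with it a convention: what follows is electronic energy at ωB97M-V/def2-TZVP on geometries from B3LYP-D3(BJ)/def2-SVP in the gas phase wherever nothing else is named, with each barrier counted from the reactant at its lowest located minimum. The saddle point then stands at a barrier in electronic energy above the reactant at its lowest located minimum at ωB97M-V/def2-TZVP//B3LYP-D3(BJ)/def2-SVP in the gas phase that comes to 29.4 kcal/mol. On that height, the blind forecast of 27.0 kcal/mol for the barrier in electronic energy above the reactant at its lowest located minimum at ωB97M-V/def2-TZVP//B3LYP-D3(BJ)/def2-SVP in the gas phase lies 2.4 kcal/mol under the calculated value. For the energy of the whole step, the blind forecast of -16.0 kcal/mol for the reaction energy in electronic energy between the separate, relaxed molecules of the two sides at ωB97M-V/def2-TZVP//B3LYP-D3(BJ)/def2-SVP in the gas phase lies 4.8 kcal/mol over the calculated value.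

Next, walk through the kinds of energy. With vibrations at rest included, going from electronic energy to electronic energy with zero-point energy at B3LYP-D3(BJ)/def2-SVP in the gas phase moves the barrier, counted from the reactant at its lowest located minimum, by 0.3 kcal/mol, which counts as about the same. One step on, going from electronic energy to enthalpy at B3LYP-D3(BJ)/def2-SVP in the gas phase moves the barrier, counted from the reactant at its lowest located minimum, by 0.9 kcal/mol, which counts as about the same. The free energy of activation is the difference in free energy between the saddle point and the starting minimum, the quantity that enters a rate expression. Here the calculation finds a barrier in free energy (harmonic, 1 atm) above the reactant at its lowest located minimum at ωB97M-V/def2-TZVP//B3LYP-D3(BJ)/def2-SVP in the gas phase that comes to 29.7 kcal/mol. Treating the low modes another way leads to a barrier in free energy (low modes after Grimme, 1 atm) above the reactant at its lowest located minimum at ωB97M-V/def2-TZVP//B3LYP-D3(BJ)/def2-SVP in the gas phase that comes to 29.8 kcal/mol. Changing the standard state as well leaves a barrier in free energy (low modes after Grimme, 1 M) above the reactant at its lowest located minimum at ωB97M-V/def2-TZVP//B3LYP-D3(BJ)/def2-SVP in the gas phase that comes to 29.8 kcal/mol.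

Finally, the starting point of the count. The path from the saddle point ends at a reactant minimum of its own, and counting from there yields a barrier in electronic energy above the minimum at the reactant end of the path at ωB97M-V/def2-TZVP//B3LYP-D3(BJ)/def2-SVP in the gas phase that comes to 27.5 kcal/mol.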